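Two bonds have to change in `CC(C)(C)c1cccc[c:4]1[O:8][C:5](C)=[S:6]>>CC(C)(C)c1cccc[c:4]1[S:6][C:5](C)=[O:8]`: C4-S6 forms and C4-O8 breaks. The step drawn here, read from left to right, is a 1,3 shift of an aryl group from oxygen to sulfur in O-aryl thiono compounds. What sits around these atoms? C4 is the ring carbon that carries O8, and the ring carbon next to it carries the tert-butyl group. C5 carries a methyl group and stands between O8 and S6. As drawn, O8-C5 rises to a double bond and C5-S6 drops to a single bond.

Does an intermediate divide these changes, or is there one passage from end to end? The path has a single stage. How long are the two bonds at the saddle point? The optimised structure has lengths of 2.35 Å for C4-S6 and 1.92 Å for C4-O8 at the transition state. What scale do these lengths belong on? The ends of the path supply a C4-O8 distance of 1.40 Å at the reactant end of the path and a C4-S6 distance of 1.80 Å at the product end of the path.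

Lengths of two different bonds still leave the question of progress open. By bond order is meant the Wiberg bond order in the IAO basis, by charge the IAO charge, at B3LYP-D3(BJ)/def2-SVP. How far has each bond come? C4-S6 has covered 50% of the way to its product bond order at the transition state, and C4-O8 has covered 58% of the way to its product bond order. Where does that place the saddle point between reactant and product? On average the two forming and breaking bonds stand at 54% of their change in bond order, and this is a central transition state. What of the two bonds at C5? The calculation has O8-C5 with a bond order of 1.50 at the transition state and C5-S6 with a bond order of 1.37.

Which of the two heteroatoms takes up electrons on the way to the saddle point? On the oxygen end of the unit, the calculation sets a charge of -0.28 e on O8 at the reactant end of the path beside a charge of -0.36 e on O8 at the transition state. On the sulfur end, it sets a charge of -0.15 e on S6 at the reactant end of the path beside a charge of -0.07 e on S6 at the transition state.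

What remains to be known is the cost of the passage. Unless something else is named, barriers are counted from the minimum at the reactant end of the path and given in electronic energy, in the gas phase, at ωB97M-V/def2-TZVP//B3LYP-D3(BJ)/def2-SVP. The climb comes out as a barrier of 44.8 kcal/mol above the minimum at the reactant end of the path, in electronic energy at ωB97M-V/def2-TZVP//B3LYP-D3(BJ)/def2-SVP in the gas phase. And where does the step end? The calculation closes the path with a reaction energy that comes to -10.5 kcal/mol between the minima at the two ends of the path, in electronic energy at ωB97M-V/def2-TZVP//B3LYP-D3(BJ)/def2-SVP in the gas phase.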